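Student: What happens to the atoms in this step, and what does the calculation say about its two sides?

Tutor: Let us read the drawing together: `C[Si](C)(C)C[C:2]#[N+:6][CH-:1][C:7](C)=[O:8]>>C[Si](C)(C)C[c:2]1[o:8][c:7](C)[cH:1][n:6]1`. As drawn, from left to right, this step is a ring closure of a C-acyl nitrile ylide to an oxazole. On the left stands one open-chain molecule, `C[C:7](=[O:8])[CH-:1][N+:6]#[C:2]C[Si](C)(C)C`. C2 bears a trimethylsilylmethyl group: a methylene carbon carrying the silicon, with three methyl groups on that silicon. C1 bears one hydrogen and an acetyl group, whose carbonyl carbon is C7 and whose carbonyl oxygen is O8. The drawing puts a formal positive charge on N6 and a formal negative charge on C1, and it joins C2 and N6 by a triple bond. C2 and O8 sit at the two ends of the chain C2, N6, C1, C7, O8. On the right stands one molecule as well, `C[c:7]1[cH:1][n:6][c:2](C[Si](C)(C)C)[o:8]1`, a neutral five-membered ring holding one oxygen and one nitrogen. The new bond is C2-O8, and it closes the ring. No bond between two atoms is gone as drawn; the other changes are changes of multiplicity. C7-O8 drops to a single bond. C1-C7 rises to a double bond. C2-N6, a triple bond on the left, is a double bond on the right, where the two formal charges are gone.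

The class is one in which one molecule becomes another; geometries, harmonic frequencies and energies are all computed at B3LYP-D3(BJ)/def2-SVP in the gas phase; for both reaction energies the reactant side's energy is taken off the product side's: a difference between the reactant and the product, each at its lowest located minimum; each species counts as an ideal gas at 1 atm, 298.15 K; what is called the entropy term is minus the temperature times the change of entropy: plus where entropy is lost, minus where it is gained. For this step the calculation gives a reaction energy of -34.0 kcal/mol in electronic energy and of -30.3 kcal/mol in free energy: its correction is +3.7 kcal/mol. The correction splits into +1.4 kcal/mol from zero-point energy and thermal enthalpy and +2.3 kcal/mol from the entropy term. For the 17,607 computed steps of whatever class in which one molecule becomes another, the largest with 26 non-hydrogen atoms, the correction has a median of +0.1 kcal/mol, and four in five lie between -1.6 kcal/mol and +3.1 kcal/mol; without a class to go by, the rule by the count of molecules gives the estimate: the electronic reaction energy itself, with a margin of 3.0 kcal/mol. For the 54 steps counted in this class alone the correction has a median of +4.0 kcal/mol and spans +2.9 kcal/mol to +4.7 kcal/mol in four cases of five; this step's own correction lies inside that range. With the class known, add 4.0 kcal/mol to a further step's electronic reaction energy to get the one in free energy, with a margin of 1.1 kcal/mol, and at least four in five of the counted corrections lie that near the median; such a margin covers the correction alone and says nothing of how accurate either reaction energy is. Here the rule by the count of molecules leaves -34.0 kcal/mol as it stands, and the calculation gives -30.3 kcal/mol: a gap of 3.7 kcal/mol, outside that rule's margin of 3.0 kcal/mol. The class's rule yields -34.0 kcal/mol plus 4.0 kcal/mol, that is -30.0 kcal/mol, and leaves 0.3 kcal/mol to the computed -30.3 kcal/mol: inside the class's margin of 1.1 kcal/mol; here the class's rule comes nearer. With the geometries unchanged, a better level, ωB97M-V/def2-TZVP, gives this step an electronic reaction energy of -42.2 kcal/mol.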